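`Clc1ccc(/[CH:8]=[S+:6]/[O-:4])cc1.N#CC[C:7]#[CH:3]>>N#CC[C:7]1=[CH:3][C@H:8](c2ccc(Cl)cc2)[S:6][O:4]1`

`Clc1ccc(/[CH:8]=[S+:6]/[O-:4])cc1.FC(F)(F)[C:7]#[CH:3]>>FC(F)(F)[C:7]1=[CH:3][C@H:8](c2ccc(Cl)cc2)[S:6][O:4]1`

The pair shown is made of two reactions of a single class: each time, from left to right as drawn, a 1,3-dipolar cycloaddition of a sulfine (a thiocarbonyl oxide) to an alkyne.

Both the cyanomethyl member and the trifluoromethyl member have the same sulfine on the left-hand side. In it, C8 carries a hydrogen and a para-chlorophenyl ring and is double-bonded to S6; S6 bears a positive formal charge and is bonded to O4, which bears a negative one. Beside the sulfine stands a terminal alkyne in each case: C3 carries a hydrogen and is triple-bonded to C7, and C7 carries the group that varies. The right-hand side of each reaction is one molecule with a ring of five atoms, in the sequence O4, S6, C8, C3, C7. Two bonds form: C8-C3 and O4-C7. C8-S6 drops to a single bond, and C3-C7, triple on the left-hand side, is a double bond on the right-hand side. No pair of bonded atoms is parted, and the formal charges on S6 and O4 are gone. C8 is a stereocentre in the product as drawn. The one change from member to member is the group on C7. In the cyanomethyl member it is a methylene bearing a cyano group; in the trifluoromethyl member, a carbon bearing three fluorines. On each side this group sits directly on C7, an atom whose bonds change: on the left-hand side on the alkyne carbon, on the right-hand side on the ring carbon bonded to O4, outside the ring. The cyano group of the cyanomethyl member stands one carbon removed from C7, and the fluorines of the trifluoromethyl member likewise.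

The level B3LYP-D3(BJ)/def2-SVP and electronic energy are common to the four reaction energies; the four numbers rest on the structures optimised in the gas phase; lower means more negative or less positive, and a lower member is named only where the two differ by more than 1.0 kcal/mol; one definition serves both members: right-hand side less left-hand side, taken between the separate, relaxed molecules of the two sides. Taken in the gas phase, the reaction energy is -65.6 kcal/mol in the cyanomethyl member's case and -65.6 kcal/mol in the trifluoromethyl member's: to the tenth the two values agree, too close to call. The cyanomethyl member has a reaction energy of -60.5 kcal/mol in a conductor-like polarizable continuum model of acetonitrile, the trifluoromethyl member one of -61.6 kcal/mol: a difference of 1.1 kcal/mol, and the trifluoromethyl member lies lower. On paper, the trifluoromethyl member's reaction forwards and the cyanomethyl member's backwards add up to an exchange, whose energy is the trifluoromethyl member's reaction energy less the cyanomethyl member's. As the medium changes, the cyanomethyl member's reaction energy shifts by +5.1 kcal/mol, the trifluoromethyl member's by +4.0 kcal/mol: the difference goes from 0.0 kcal/mol to -1.1 kcal/mol, a change of 1.1 kcal/mol. The count for this class covers 566 pairs built from 461 reactions: this change of medium shifts a reaction energy by 4.7 kcal/mol and the difference within a pair by 0.5 kcal/mol, median sizes; in eight pairs out of ten the difference changes by at most 1.0 kcal/mol; 435 pairs can be ranked in the gas phase, and in the conductor-like model of acetonitrile the ranking is unchanged in 411, reversed in 1 and lost, as too close, in 23; this pair is one of the pairs counted for the class. On a further pair from this class, take the difference as it stands in the gas phase and use that value in the conductor-like model of acetonitrile: eight pairs out of ten stay within 1.0 kcal/mol; of the 435 ranked pairs the ranking survives in 411; single reaction energies are shifted at least twice as much, 4.7 kcal/mol against 0.5 kcal/mol in the median; what is measured is the change of medium, not the error of the continuum model. This pair: a change of 1.1 kcal/mol in the difference, outside the 1.0 kcal/mol that covers eight pairs in ten; in the gas phase no lower member can be named, while in the conductor-like model of acetonitrile the trifluoromethyl member lies lower.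

How often such an estimate holds was counted on some computed cases of the class; for further cases it may hold less often.

Oxidised sulfur needs a larger basis than def2-SVP. The gas-phase reaction energies are better taken from ωB97M-V/def2-TZVP, which on the same geometries gives -56.2 kcal/mol for the trifluoromethyl member and -56.1 kcal/mol for the cyanomethyl member.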